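`FC(F)(F)c1cccc([C@@H:2]([O:5][CH:7]=[CH2:8])[CH:9]=[CH2:3])c1`

A: C2 carries three groups: the oxygen O5, the vinyl carbon C9 with its double bond to C3, and an aryl ring bearing a trifluoromethyl group in the meta position. On the other side of O5 stands C7, doubly bonded to C8. The step as drawn is `FC(F)(F)c1cccc([C@@H:2]([O:5][CH:7]=[CH2:8])[CH:9]=[CH2:3])c1>>FC(F)(F)c1cccc(/[CH:2]=[CH:9]\[CH2:3][CH2:8][CH:7]=[O:5])c1`.

B: Which bonds change?

A: C8-C3 forms and O5-C2 breaks. C7-O5 and C2-C9 each rise to a double bond, while C8-C7 and C9-C3 each drop to a single bond. As drawn, from left to right, this step is a Claisen-type [3,3]-sigmatropic rearrangement of an allyl vinyl or allyl aryl ether, sulfide or amine. At the saddle point the six reacting atoms form a ring with the shape of a boat.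

B: What would one expect from the structures alone?

A: The forecaster expected a boat to cost more than a chair. It reasoned that the aryl ring should stabilise positive character growing at C2, and that the trifluoromethyl group should counteract this slightly. For the energy of the step, the forecaster reasoned that trading a carbon-oxygen single bond and a carbon-carbon double bond for a carbon-carbon single bond and a carbon-oxygen double bond should release much energy. The product was expected to gain conjugation between the ring and the C2-C9 double bond, though its cis geometry should give some of that back through twisting.

B: How high is the barrier?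

A: What follows is electronic energy at ωB97M-V/def2-TZVP on geometries from B3LYP-D3(BJ)/def2-SVP in the gas phase, with each barrier counted from the reactant at its lowest located minimum, wherever nothing else is named. The saddle point carries a 36.6 kcal/mol barrier in electronic energy above the reactant at its lowest located minimum at ωB97M-V/def2-TZVP//B3LYP-D3(BJ)/def2-SVP in the gas phase. The blind forecast of 33.0 kcal/mol for the barrier in electronic energy above the reactant at its lowest located minimum at ωB97M-V/def2-TZVP//B3LYP-D3(BJ)/def2-SVP in the gas phase proved 3.6 kcal/mol too low.

B: And with zero-point energy?

A: Next comes a 35.2 kcal/mol barrier in electronic energy with zero-point energy above the reactant at its lowest located minimum at ωB97M-V/def2-TZVP//B3LYP-D3(BJ)/def2-SVP in the gas phase. Enthalpy gives a 34.9 kcal/mol barrier in enthalpy above the reactant at its lowest located minimum at ωB97M-V/def2-TZVP//B3LYP-D3(BJ)/def2-SVP in the gas phase.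

B: Free energy?

A: The harmonic treatment gives a 35.9 kcal/mol barrier in free energy (harmonic, 1 atm) above the reactant at its lowest located minimum at ωB97M-V/def2-TZVP//B3LYP-D3(BJ)/def2-SVP in the gas phase. With low modes after Grimme, the calculation has a 35.8 kcal/mol barrier in free energy (low modes after Grimme, 1 atm) above the reactant at its lowest located minimum at ωB97M-V/def2-TZVP//B3LYP-D3(BJ)/def2-SVP in the gas phase.

B: What does the standard state add?

A: For a dissolved species the standard state is the reference concentration at which its free energy is counted. The harmonic treatment there gives a 35.9 kcal/mol barrier in free energy (harmonic, 1 M) above the reactant at its lowest located minimum at ωB97M-V/def2-TZVP//B3LYP-D3(BJ)/def2-SVP in the gas phase, and the Grimme treatment gives a 35.8 kcal/mol barrier in free energy (low modes after Grimme, 1 M) above the reactant at its lowest located minimum at ωB97M-V/def2-TZVP//B3LYP-D3(BJ)/def2-SVP in the gas phase.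

B: Now keep the geometries and change the level.

A: With the saddle point and the minima on both sides kept as optimised at B3LYP-D3(BJ)/def2-SVP, the barrier in electronic energy above the reactant at its lowest located minimum in the gas phase comes to 29.2 kcal/mol at B3LYP-D3(BJ)/def2-SVP, 27.3 kcal/mol at B3LYP-D3(BJ)/6-31G(d), 37.4 kcal/mol at ωB97X-D/def2-SVP and 36.6 kcal/mol at ωB97M-V/def2-TZVP.

B: Measured against the level of the geometries?

A: In electronic energy in the gas phase, the change from B3LYP-D3(BJ)/def2-SVP to B3LYP-D3(BJ)/6-31G(d)//B3LYP-D3(BJ)/def2-SVP lowers the barrier, counted from the reactant at its lowest located minimum, by 1.9 kcal/mol. Likewise, in electronic energy in the gas phase, the change from B3LYP-D3(BJ)/def2-SVP to ωB97X-D/def2-SVP//B3LYP-D3(BJ)/def2-SVP raises the barrier, counted from the reactant at its lowest located minimum, by 8.2 kcal/mol.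

B: Where does the step lead?

A: The path closes with a -20.1 kcal/mol reaction energy in electronic energy between the minima at the two ends of the path at ωB97M-V/def2-TZVP//B3LYP-D3(BJ)/def2-SVP in the gas phase. The geometry's own level has a -21.1 kcal/mol reaction energy in electronic energy between the minima at the two ends of the path at B3LYP-D3(BJ)/def2-SVP in the gas phase. The separate species show a -18.0 kcal/mol reaction energy in electronic energy between the reactant and the product, each at its lowest located minimum at ωB97M-V/def2-TZVP//B3LYP-D3(BJ)/def2-SVP in the gas phase. As for the reaction energy, the blind forecast of -21.0 kcal/mol for the reaction energy in electronic energy between the reactant and the product, each at its lowest located minimum at ωB97M-V/def2-TZVP//B3LYP-D3(BJ)/def2-SVP in the gas phase proved 3.0 kcal/mol too low.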